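`c1cc(-c2ccoc2)[n:9][c:8]([N:1]=[N+:7]=[N-:5])c1>>c1cc(-c2ccoc2)[n:9]2[n:5][n:7][n:1][c:8]2c1`

`O=C(c1ccc[c:8]([N:1]=[N+:7]=[N-:5])[n:9]1)C(F)(F)F>>O=C(c1ccc[c:8]2[n:1][n:7][n:5][n:9]12)C(F)(F)F`

As drawn, from left to right, either reaction is an azide-tetrazole ring closure.

What stays the same in both: a pyridine ring with N9 as its ring nitrogen and an azide on the neighbouring carbon, C8. The chain runs C8, N1, N7, N5, which makes N5 the terminal nitrogen. One bond forms in each reaction, N9-N5, between the ring nitrogen and that terminal azide nitrogen. Nothing breaks as drawn: no atom leaves, and each product is an isomer of its reactant. C8-N1, drawn single in the azide, gains double-bond character in the new ring. The closure makes a five-membered ring of C8, N1, N7, N5 and N9, four nitrogens and one carbon, and this ring shares C8 and N9 with the six-membered ring. The formal charges drawn on the azide are gone in the products.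

The one change sits on the carbon bonded to N9 that is not C8. In the 3-furyl member that carbon carries a furan ring, five-membered with one oxygen, attached through a ring carbon that is not bonded to the oxygen. In the trifluoroacetyl member it carries a ketone carbonyl whose carbon also holds a trifluoromethyl group. Either group stands next to N9, on a carbon outside the reacting atoms, and three ring carbons separate that carbon from C8. The 3-furyl member ends as a fused tetrazole carrying the furan ring, the trifluoroacetyl member as a fused tetrazole carrying the trifluoroacetyl group.

One set of geometries, from B3LYP-D3(BJ)/def2-SVP, serves both kinds of energy, and the harmonic frequencies come from there too; a gap is called only where it is larger than 1.0 kcal/mol; all barriers here come from one level, B3LYP-D3(BJ)/def2-SVP, in the gas phase; for either member a barrier is the height above the reactant at its lowest located minimum; for the free energies every molecule counts as an ideal gas at 1 atm and 298.15 K.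

In electronic energy the calculation gives 19.6 kcal/mol for the 3-furyl member and 23.8 kcal/mol for the trifluoroacetyl member, a gap of 4.2 kcal/mol with the 3-furyl member as the lower.

The 3-furyl member comes to a barrier of 20.1 kcal/mol in free energy, the trifluoroacetyl member to one of 24.3 kcal/mol: the 3-furyl member has the lower one, by 4.2 kcal/mol.

The 3-furyl member's barrier moves by +0.5 kcal/mol from electronic energy to free energy, the trifluoroacetyl member's by +0.5 kcal/mol; the gap, the trifluoroacetyl member's barrier less the 3-furyl member's, stays at +4.2 kcal/mol: no move, to the tenth.

Over 424 counted pairs, made of 368 reactions of this class, a barrier's move has a median size of 0.3 kcal/mol, a gap's move one of 0.1 kcal/mol, and eight of ten gaps move by no more than 0.3 kcal/mol; where the gap is called in electronic energy, in 82 pairs, the order holds in free energy in 79, turns in none and is too close to call in 3; this pair is one of those counted.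

When a further pair of the class is taken up, take the gap in electronic energy as the estimate of the gap in free energy, usually to within 0.3 kcal/mol; a barrier by itself moves by 0.3 kcal/mol in the median, at least twice as far as a gap (0.1 kcal/mol); how true the harmonic treatment is lies outside these numbers.

This pair's gap moves by 0.0 kcal/mol, within the 0.3 kcal/mol that eight of ten keep; the 3-furyl member has the lower barrier in electronic energy and in free energy alike: the order holds.

How often such an estimate holds was counted on some computed cases of the class; for further cases it may hold less often.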